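Which bonds have to be made and broken to take the two reactants to the product in `[CH2:7]=[NH+:8][CH2-:1].Fc1ccc([C:6]#[CH:3])cc1>>Fc1ccc([C:6]2=[CH:3][CH2:7][NH:8][CH2:1]2)cc1`? As drawn, from left to right, this step is a 1,3-dipolar cycloaddition of an azomethine ylide to an alkyne. C7-C3 and C1-C6 are the two bonds to make, and both are new on the product side. No bond breaks outright. C7-N8, double in the ylide, drops to a single bond, and C3-C6, triple in the alkyne, is a double bond in the product. The ylide is an open chain of three heavy atoms: C7 is a methylene carbon double-bonded to N8, N8 bears one hydrogen and a formal positive charge, and N8 is singly bonded to C1, a methylene carbon with a formal negative charge. The alkyne is a terminal one: C3 bears one hydrogen, and C6 bears a benzene ring with a fluorine para to C6. The product is a neutral molecule, a ring of five atoms in the order N8, C1, C6, C3, C7, with N8 as a ring amine nitrogen bearing one hydrogen between the methylene carbons C1 and C7. A reaction energy is the difference between the separate, relaxed molecules of the two sides; the comparison is of electronic energies in the gas phase; the geometries come from B3LYP-D3(BJ)/def2-SVP and stay the same at both levels. At B3LYP-D3(BJ)/def2-SVP this step's reaction energy is -83.1 kcal/mol; at ωB97M-V/def2-TZVP it is -87.4 kcal/mol; the shift is -4.3 kcal/mol. In this class, with 482 steps counted, shifts run from -5.5 kcal/mol to -1.4 kcal/mol in eight cases of ten, with a median of -3.8 kcal/mol; this step is among those counted and lies inside that span. On a further step of the class, the estimate of the reaction energy at ωB97M-V/def2-TZVP is the value at B3LYP-D3(BJ)/def2-SVP less 3.8 kcal/mol; the margin is 2.4 kcal/mol (how far the span above reaches from its median); the margin is on the shift between the two levels alone, not on how accurate either level is. Worked on this step, -83.1 kcal/mol less 3.8 kcal/mol makes -86.9 kcal/mol; the calculation at ωB97M-V/def2-TZVP has -87.4 kcal/mol; the difference, 0.5 kcal/mol, is inside the margin.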